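Let us start with what the forecaster had on the board and what it lacked. It had the two drawn structures, the list of bonds that change, the method and the question. It had no energy, no length and no bond order from the calculation.

The reactant is `C[C:9]1=[N:6][C:3](C)=[CH:8]CN1`, a ring of six atoms as drawn, and the product is `C[C:9]12NC[CH:8]1[C:3](C)=[N:6]2`. We can read the change straight off the drawings. C9-C8 forms. C3-C8 drops to a single bond. C3-N6 rises to a double bond. C9-N6 drops to a single bond. The chain runs from C9 through N6 and C3 to C8, so joining its two ends closes a ring of four atoms inside the old one, and the product carries two such small rings that share the new bond.

The forecaster reasoned that this is a four-electron electrocyclic closure. It reasoned that the existing ring forces the two ends to turn in the disrotatory sense, and that the orbital phases would then lack the match of a free conrotatory closure. The barrier should for that reason lie above that of an ordinary pericyclic step. The forecaster argued that the product gives up the conjugation of the reactant and builds two fused small rings, so the product should stand high above the reactant. From such a costly step the forecaster inferred that the saddle point would come late. It expected the forming contact between the two carbon ends to be short for a pericyclic transition state.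

Now we let the numbers in, geometry before energy. At the saddle point the reacting atoms form a ring of four atoms, and the optimised structure has C9-C8 at 2.07 Å at the transition state. The forecast of 2.05 Å for C9-C8 came out 0.02 Å too short, which counts as a hit. For scale, the finished bond is C9-C8 at 1.56 Å at the product end of the path.

How far along are the bonds at that point? A word on definitions: charges are IAO charges and bond orders are Wiberg bond orders in the IAO basis, at B3LYP-D3(BJ)/def2-SVP. The calculation finds C9-C8 with a bond order of 0.47 at the transition state, next to C3-C8 with a bond order of 1.17. On the nitrogen side we have C3-N6 with a bond order of 1.63 and C9-N6 with a bond order of 1.11. In terms of progress, C9-C8 has covered 46% of the way to its product bond order, and along the path the bonds change in one stage. On the place of the saddle point along the path, the blind forecast that the transition state would be late does not hold: the saddle point is central.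

That leaves the energies, with our convention stated once: unless something else is named, an energy here is an electronic energy at ωB97M-V/def2-TZVP on geometries from B3LYP-D3(BJ)/def2-SVP in the gas phase, and a barrier is counted from the minimum at the reactant end of the path. The two ends of the path are separated by a 39.6 kcal/mol reaction energy in electronic energy between the minima at the two ends of the path at ωB97M-V/def2-TZVP//B3LYP-D3(BJ)/def2-SVP in the gas phase. The climb to the saddle point comes out as a 63.3 kcal/mol barrier in electronic energy above the minimum at the reactant end of the path at ωB97M-V/def2-TZVP//B3LYP-D3(BJ)/def2-SVP in the gas phase. Against that number, the blind forecast of 58.0 kcal/mol for the barrier in electronic energy above the minimum at the reactant end of the path at ωB97M-V/def2-TZVP//B3LYP-D3(BJ)/def2-SVP in the gas phase came out 5.3 kcal/mol too low.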